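Question: how high is the barrier, and what does the transition state look like, when the two molecules in `[CH2:5]=[O+:7][O-:4].O=C1CCC[CH:1]=[C:9]1F>>O=C1CCC[C@@H:1]2[O:4][O:7][CH2:5][C@:9]12F` join to the bicyclic peroxide `O=C1CCC[C@@H]2OOC[C@]12F`?

The forecaster could see the drawn structures, the list of bonds that change, the method and the medium. It could see no energy, no length and no bond order from the calculation. What anyone reads off the drawings is this: partner A is `[CH2:5]=[O+:7][O-:4]`, which bears O4, C5 and O7, and partner B is `O=C1CCC[CH:1]=[C:9]1F`, which bears C1 and C9. Partner A is a chain of three heavy atoms with a formal negative charge on O4 and a formal positive charge on O7. Partner B is a six-membered ring with a ketone group; C9 bears the fluorine and stands next to the ketone carbon, and C1 is its neighbour in the double bond. C5-C9 forms and O4-C1 forms, so a five-membered ring with two adjacent oxygens is closed onto the six-membered one. C9-C1 drops to a single bond, and C5-O7 drops to a single bond as well.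

The forecaster reasoned that O4 carries the nucleophilic character of the three-atom chain. It thought that the ketone polarizes the double bond and that C1 should be the natural site for attack by O4. It therefore expected O4-C1 to be the shorter of the two contacts at the saddle point and C5-C9 the longer one. The forecaster judged the three-atom partner to be high in energy and very reactive, so the climb from the complex of the two molecules should be small. It argued that a small climb of this kind would go with a saddle point early on the path, with both new bonds expected to be still long.

Now the calculation, starting with geometry. The transition state has the exo shape and a single imaginary frequency of 255i cm-1. The optimised saddle point has a C5-C9 distance of 2.43 Å at the transition state, against a C5-C9 distance of 1.53 Å at the product end of the path. On this carbon-carbon contact, the blind forecast of 2.35 Å for C5-C9 at the transition state was 0.08 Å too short, which counts as a hit. The carbon-oxygen contact comes next, with an O4-C1 distance of 2.29 Å and an O4-C1 distance of 1.43 Å at the product end of the path. The blind forecast of 2.05 Å for O4-C1 at the transition state was 0.24 Å too short.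

For the energies a convention is needed: the level is ωB97M-V/def2-TZVP//B3LYP-D3(BJ)/def2-SVP in the gas phase and the energies are given in electronic energy, unless something else is named; a barrier is counted from the complex of the two partners. Counted from the free molecules, the 4.2 kcal/mol of electronic energy to distort partner A, the 2.6 kcal/mol of electronic energy to distort partner B and the electronic interaction energy of -14.1 kcal/mol between them add up to the barrier of -7.3 kcal/mol in electronic energy above the separated molecules at B3LYP-D3(BJ)/def2-SVP in the gas phase. The climb that the question asks for is the one out of the complex, and here the calculation finds a barrier of 5.7 kcal/mol in electronic energy above the complex of the two partners at ωB97M-V/def2-TZVP//B3LYP-D3(BJ)/def2-SVP in the gas phase. As to that height, the blind forecast of 9.0 kcal/mol for the barrier in electronic energy above the complex of the two partners at ωB97M-V/def2-TZVP//B3LYP-D3(BJ)/def2-SVP in the gas phase was 3.3 kcal/mol too high. Beyond the saddle point the path ends with a -57.4 kcal/mol reaction energy in electronic energy between the minima at the two ends of the path at ωB97M-V/def2-TZVP//B3LYP-D3(BJ)/def2-SVP in the gas phase.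

What remains is the place of the saddle point on the path, which is read from bond orders; by bond order is meant the Wiberg bond order in the IAO basis, by charge the IAO charge, at B3LYP-D3(BJ)/def2-SVP. Of the two new bonds, C5-C9 has covered 20% of the way to its product bond order at the transition state, and O4-C1 has covered 23% of the way to its product bond order. The other two changing bonds appear as C5-O7 with a bond order of 1.44 and C9-C1 with a bond order of 1.54. In the mean, on average the two forming bonds stand at 22% of their change in bond order. Concerning the position, the blind forecast that the transition state would be early holds: the saddle point is early.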